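The step as drawn is `C[C:2](=[O:8])[CH:9]=[C:7]=[O:1].FC[CH:10]=[O:6]>>C[C:2]1=[CH:9][C:7](=[O:1])[O:6][C@@H:10](CF)[O:8]1`. In the left molecule C2 carries a methyl group and the ketone oxygen O8, and C9 joins it to C7, the ketene carbon with its oxygen O1. In the partner C10 is the aldehyde carbon, with O6 and a fluoromethyl group on it.

As drawn, from left to right, this step is a [4+2] cycloaddition of an alpha-oxoketene with a carbonyl compound to a 1,3-dioxin-4-one.

Which bonds change? O8-C10 and C7-O6 form. C2-C9 rises to a double bond. O8-C2 drops to a single bond, C9-C7 drops to a single bond and C10-O6 drops to a single bond. The product holds a six-membered ring.

What would one expect from these structures? The forecaster reasoned that C7 would be strongly electrophilic. It pictured O6 reaching C7 in the molecular plane, and it reasoned that this would cost little in distortion. It thought that the fluoromethyl group would help O8 reach C10 and would slightly dampen O6; it judged that these effects would roughly cancel. The barrier was expected to be low. For the whole step the forecaster expected a clear descent on the electronic surface. It reasoned that the weak cumulated double bond of the ketene and the aldehyde double bond would give way to two carbon-oxygen sigma bonds, an ester carbonyl and an enol ether.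

How high is the saddle point? What follows is electronic energy at ωB97M-V/def2-TZVP on geometries from B3LYP-D3(BJ)/def2-SVP in the gas phase wherever nothing else is named, with each barrier counted from the separated molecules. The calculation finds a 2.4 kcal/mol barrier in electronic energy above the separated molecules at ωB97M-V/def2-TZVP//B3LYP-D3(BJ)/def2-SVP in the gas phase. The blind forecast of 12.0 kcal/mol for the barrier in electronic energy above the separated molecules at ωB97M-V/def2-TZVP//B3LYP-D3(BJ)/def2-SVP in the gas phase came out 9.6 kcal/mol too high.

What does the same saddle point look like in the other kinds of energy? With zero-point energy the climb is a 4.3 kcal/mol barrier in electronic energy with zero-point energy above the separated molecules at ωB97M-V/def2-TZVP//B3LYP-D3(BJ)/def2-SVP in the gas phase. Enthalpy brings a 3.7 kcal/mol barrier in enthalpy above the separated molecules at ωB97M-V/def2-TZVP//B3LYP-D3(BJ)/def2-SVP in the gas phase. Free energy then gives a 16.6 kcal/mol barrier in free energy (harmonic, 1 atm) above the separated molecules at ωB97M-V/def2-TZVP//B3LYP-D3(BJ)/def2-SVP in the gas phase. The treatment of low modes yields a 17.3 kcal/mol barrier in free energy (low modes after Grimme, 1 atm) above the separated molecules at ωB97M-V/def2-TZVP//B3LYP-D3(BJ)/def2-SVP in the gas phase. The standard state of a dissolved species is the reference concentration, unit molarity, at which its free energy is counted. Taken to that state, the harmonic treatment has a 14.7 kcal/mol barrier in free energy (harmonic, 1 M) above the separated molecules at ωB97M-V/def2-TZVP//B3LYP-D3(BJ)/def2-SVP in the gas phase. The low-mode treatment has a 15.4 kcal/mol barrier in free energy (low modes after Grimme, 1 M) above the separated molecules at ωB97M-V/def2-TZVP//B3LYP-D3(BJ)/def2-SVP in the gas phase.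

From where is the climb counted? So far the count has started from the separated molecules. The two partners also form a complex, a minimum at the reactant end of the path. The saddle point then stands at an 8.2 kcal/mol barrier in electronic energy above the complex of the two partners at ωB97M-V/def2-TZVP//B3LYP-D3(BJ)/def2-SVP in the gas phase. The same zero carries an 11.6 kcal/mol barrier in free energy (harmonic, 1 M) above the complex of the two partners at ωB97M-V/def2-TZVP//B3LYP-D3(BJ)/def2-SVP in the gas phase. Counted from the complex of the two partners the barrier in electronic energy at B3LYP-D3(BJ)/def2-SVP in the gas phase is 7.9 kcal/mol higher than counted from the separated molecules. One caution: in a basis of this size each partner borrows the other's basis functions once the two are close, which lowers the complex and the transition state by a few kcal/mol against the separated molecules (basis-set superposition).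

Where does the step lead? The path has a reaction energy of -27.4 kcal/mol in electronic energy between the minima at the two ends of the path at B3LYP-D3(BJ)/def2-SVP in the gas phase. It also has a reaction energy of -27.7 kcal/mol in electronic energy between the minima at the two ends of the path at ωB97M-V/def2-TZVP//B3LYP-D3(BJ)/def2-SVP in the gas phase. The two sides show a reaction energy of -33.5 kcal/mol in electronic energy between the separate, relaxed molecules of the two sides at ωB97M-V/def2-TZVP//B3LYP-D3(BJ)/def2-SVP in the gas phase. The blind forecast of -30.0 kcal/mol for the reaction energy in electronic energy between the separate, relaxed molecules of the two sides at ωB97M-V/def2-TZVP//B3LYP-D3(BJ)/def2-SVP in the gas phase came out 3.5 kcal/mol too high.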